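Note to self on this pair: one group differs. The partner of `[CH2:3]=[CH:8]/[CH:2]=[CH:4]/SC` is `[CH2:7]=[CH:6]C(=O)C(F)(F)F` in one member and `[CH2:7]=[CH:6]C=O` in the other, a trifluoroacetyl group on C6 against a formyl group on C6. Everything else in the two reactions is identical, down to the labels.

Where does that group sit? C6 is a reacting atom: it gains a bond as C3-C6 forms. So the group hangs directly on an atom that changes its bonding. C7, the methylene end of the same double bond, takes the other new bond, C4-C7, and C4 is the diene end that carries the sulfur. The remaining changes are shared by both members: C8-C2 rises to a double bond, while C3-C8, C2-C4 and C6-C7 each drop to a single bond.

Open questions. How high is the barrier with each group? Does the swap at C6 show up in C3-C6, the bond at its own atom, in C4-C7, at the other end of the alkene, or in both? How evenly do the two new bonds grow? Where does each reaction end?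

For the energies in these notes, energies are given in electronic energy at ωB97M-V/def2-TZVP//B3LYP-D3(BJ)/def2-SVP in the gas phase, unless something else is named, and a barrier is counted from the separated molecules. From the formyl member to the trifluoroacetyl member the barrier in electronic energy above the separated molecules at ωB97M-V/def2-TZVP//B3LYP-D3(BJ)/def2-SVP in the gas phase goes down by 4.0 kcal/mol, from 16.8 kcal/mol to 12.8 kcal/mol.

Now the two transition states, one bond at a time. The group stands on C6. The bond to look at is C3-C6. C3-C6 at the transition state of the formyl member, 2.35 Å, is shorter than that bond at the transition state of the trifluoroacetyl member, 2.40 Å. Then the bond at the other end of the alkene, C4-C7. C4-C7 at the transition state of the trifluoroacetyl member, 2.07 Å, is shorter than that bond at the transition state of the formyl member, 2.12 Å. Each member also has its own pair to compare. C3-C6 at the transition state of the trifluoroacetyl member, 2.40 Å, is longer than C4-C7, 2.07 Å, and C4-C7 at the transition state of the formyl member, 2.12 Å, is shorter than C3-C6, 2.35 Å.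

Convention for progress: bond orders are Wiberg bond orders in the IAO basis, at B3LYP-D3(BJ)/def2-SVP. How much of their change in bond order have the two new bonds made? The mean share of their change in bond order that the two forming bonds have made at the transition state of the formyl member, 36%, and that at the transition state of the trifluoroacetyl member, 37%, are about the same. Which of the new bonds has come further in the trifluoroacetyl member? C4-C7 is further along than C3-C6 at the transition state of the trifluoroacetyl member. How evenly does each pair change? The synchronicity at the transition state of the formyl member, 0.80, is larger than that at the transition state of the trifluoroacetyl member, 0.72. Where on the path do these saddle points lie? The transition state is early in both members.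

Where does each reaction end? Closing the ring to `CS[C@H]1C=CC[C@@H](C(=O)C(F)(F)F)C1` comes with a reaction energy for the trifluoroacetyl member of -44.6 kcal/mol in electronic energy between the separate, relaxed molecules of the two sides at ωB97M-V/def2-TZVP//B3LYP-D3(BJ)/def2-SVP in the gas phase. Closing it to `CS[C@H]1C=CC[C@@H](C=O)C1` comes with a reaction energy for the formyl member of -43.6 kcal/mol in electronic energy between the separate, relaxed molecules of the two sides at ωB97M-V/def2-TZVP//B3LYP-D3(BJ)/def2-SVP in the gas phase.

And the barrier with the method that made the geometries? The barrier in electronic energy above the separated molecules at B3LYP-D3(BJ)/def2-SVP in the gas phase for the formyl member, 10.2 kcal/mol, is higher than that for the trifluoroacetyl member, 5.8 kcal/mol.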